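`CC(C)/[CH:2]=[S+:8]/[O-:5].FC(F)(F)[CH:3]=[CH2:6]>>CC(C)[C@@H:2]1[S:8][O:5][CH2:6][C@H:3]1C(F)(F)F`

`CC(C)/[CH:2]=[S+:8]/[O-:5].O=C[CH:3]=[CH2:6]>>CC(C)[C@H:2]1[S:8][O:5][CH2:6][C@@H:3]1C=O`

The two reactions shown share their class: either one, taken from left to right as drawn, is a 1,3-dipolar cycloaddition of a sulfine (a thiocarbonyl oxide) to an alkene.

One swap separates the two: the trifluoromethyl member has a trifluoromethyl group on C3 where the formyl member has a formyl group. Left-hand side, both members: the sulfine, with C2 double-bonded to S8 and S8 bonded to O5, a formal plus on S8 and a formal minus on O5, and an isopropyl group and a hydrogen on C2. Beside it stands the alkene, with C3 double-bonded to the methylene end C6. Right-hand side, both members: one neutral product, a five-membered ring running C2, S8, O5, C6, C3 and back to C2. Note for later: two bonds form, C2-C3 and O5-C6, and these close the ring. C2-S8 drops to a single bond, and C3-C6 drops to a single bond. The formal charges on S8 and O5 are gone on the right. Now the group: on both sides its carbon is bonded directly to C3, so it stands on an atom whose bonds change. On the left C3 is an alkene carbon; on the right it is a ring carbon bonded to C2 and C6. The fluorines and the formyl oxygen are two bonds from C3.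

Only the medium changes; the reaction energies stay electronic and at B3LYP-D3(BJ)/def2-SVP; a difference of 1.0 kcal/mol or less is too close to call; above that, the lower reaction energy is the more negative or less positive one; structures are not part of the comparison: reactants and products are the gas-phase ones in both media; one definition serves both members: right-hand side less left-hand side, taken between the separate, relaxed molecules of the two sides. The reaction energies in the gas phase are -47.5 kcal/mol (the trifluoromethyl member) and -40.5 kcal/mol (the formyl member): a difference of 7.0 kcal/mol, and the trifluoromethyl member lies lower. Taken in a conductor-like polarizable continuum model of acetonitrile, the reaction energy is -43.9 kcal/mol in the trifluoromethyl member's case and -37.0 kcal/mol in the formyl member's; the trifluoromethyl member's reaction energy is the lower of the two, by 6.9 kcal/mol. The formyl member's reaction energy less the trifluoromethyl member's equals the energy of an exchange on paper, in which the formyl member's reaction runs forwards and the trifluoromethyl member's backwards. On going from the gas phase to the conductor-like model of acetonitrile the reaction energy of the trifluoromethyl member shifts by +3.6 kcal/mol, the one of the formyl member by +3.5 kcal/mol; the difference between the two changes by 0.1 kcal/mol, from +7.0 kcal/mol to +6.9 kcal/mol. For this class the count runs over 480 pairs, which draw on 376 reactions: the median sizes are 3.4 kcal/mol for the shift of a reaction energy and 0.6 kcal/mol for the change of a difference; in eight pairs out of ten the change stays at 1.1 kcal/mol or less; a lower member can be named in the gas phase in 374 pairs: in the conductor-like model of acetonitrile the same member is lower in 338, the other in none, and the call is too close in 36; this pair was itself counted. Looking ahead to the next pair of this class, estimate the difference in the conductor-like model of acetonitrile by the one in the gas phase; eight times out of ten the two lie within 1.1 kcal/mol; of the 374 ranked pairs the ranking survives in 338; the 0.6 kcal/mol of a difference compares with 3.4 kcal/mol for a reaction energy on its own: at least double; agreement between the two settings is counted; the accuracy of the continuum model is a separate matter. In this pair the difference changes by 0.1 kcal/mol, within the rule's 1.1 kcal/mol; in the gas phase as in the conductor-like model of acetonitrile, the lower reaction energy belongs to the trifluoromethyl member.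

How often such an estimate holds was counted on some computed cases of the class; for further cases it may hold less often.

Oxidised sulfur needs a larger basis than def2-SVP. The gas-phase reaction energies are better taken from ωB97M-V/def2-TZVP, which on the same geometries gives -37.8 kcal/mol for the trifluoromethyl member and -32.5 kcal/mol for the formyl member.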